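The bonds to be made and broken are read from the reaction as drawn: `COc1ccc([C:3]#[N+:8][CH2-:2])cc1.FC[C:9]#[CH:5]>>COc1ccc([C:3]2=[N:8][CH2:2][C:9](CF)=[CH:5]2)cc1`. The step drawn here, read from left to right, is a 1,3-dipolar cycloaddition of a nitrile ylide to an alkyne.

The left side holds two molecules. One is the nitrile ylide, built around a chain of three atoms: C3 is triply bonded to N8, which bears the formal positive charge, and N8 is singly bonded to C2, a methylene end that bears the formal negative charge. C3 carries a phenyl ring with a methoxy group para to it. The other molecule is an alkyne of three carbons, its triple bond running between C5 and C9. C5 carries one hydrogen, and C9 carries a fluoromethyl group.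

The right side holds one molecule with no formal charges, and its ring has five members: four carbons and one nitrogen. Two bonds form. C3-C5 is a new bond, joining the carbon that carries the aryl group to the alkyne carbon that carries the hydrogen. C2-C9 is a new bond as well, joining the methylene end to the alkyne carbon that carries the fluoromethyl group. As drawn, no bond breaks, and every atom keeps the neighbours it had on the left. C5-C9 is drawn as a double bond in the ring, where it stood triple in the alkyne. A double bond also links C3 and N8 in the ring, in place of the triple bond of the ylide.

A reaction energy is the difference between the separate, relaxed molecules of the two sides; the energies are electronic, in the gas phase; both levels are run on one set of geometries, from B3LYP-D3(BJ)/def2-SVP. This step's reaction energy is -93.7 kcal/mol at M06-2X/def2-TZVP and -98.0 kcal/mol at ωB97M-V/def2-TZVP; the shift is -4.3 kcal/mol. For this class (296 counted steps), the same change of level shifts the reaction energy by -4.8 kcal/mol in the median, by -5.7 kcal/mol to -4.2 kcal/mol in eight of ten; this step is among those counted and lies inside that span. For a further step of this class, the reaction energy at ωB97M-V/def2-TZVP is estimated as the one at M06-2X/def2-TZVP less 4.8 kcal/mol, usually to within 0.9 kcal/mol, as far as that span reaches from the median; the margin tells how well the one level can stand in for the other in this class, not how accurate either is. For this step the rule yields -93.7 kcal/mol less 4.8 kcal/mol, that is -98.5 kcal/mol; the value computed at ωB97M-V/def2-TZVP is -98.0 kcal/mol; 0.5 kcal/mol apart, inside the margin.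

How often such an estimate holds was counted on some computed cases of the class; for further cases it may hold less often.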